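The case under discussion is drawn as `N#C[C:6]1=[C:5](c2ccoc2)[C@@H:4]2O[C@H:9]1[CH:8]=[CH:1]2>>N#C[c:6]1[c:5](-c2ccoc2)[cH:4]o[cH:9]1.[CH:1]#[CH:8]`. The forecaster pictured a new furan ring locked inside the oxygen-bridged skeleton.

Read as drawn, C4 and C9 are the two bridgeheads of the reactant. The oxygen links them, and two carbon bridges link them as well: C5 and C6 on one side, C1 and C8 on the other. C5 bears a furan ring as a substituent and C6 bears a cyano group, while C1 and C8 carry only hydrogen. The two bonds that break are C4-C1 and C9-C8, both single bonds from a bridgehead to the doubly bonded pair. On the product side the five-membered ring made of the oxygen, C4, C5, C6 and C9 stands as a furan, and C1 and C8 leave as `C#C`.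

As drawn, from left to right, this step is a retro-Diels-Alder loss of an alkyne from a 7-oxanorbornadiene to a furan.

The forecaster reasoned that the new furan ring and the release of a small fragment would drive the step. The opening of the bicycle should help as well. Against this it reasoned that the alkyne was a very poor partner in the reverse cycloaddition. The forecaster concluded that these opposing claims would set the height of the barrier. Both breaking bonds were expected to stretch in a single pericyclic event, with six electrons delocalised over the ring. The forecaster thought that the cyano group on C6 and the furan substituent on C5 would tune the energy through conjugation. It reasoned that the cyano group would polarise the ring slightly. The forecaster therefore expected the two breaking bonds to be stretched by nearly the same amount, with the cyano-side bond C9-C8 marginally longer. The forecaster assumed that the enthalpy change would be close to neutral. The gains should roughly balance the loss of two sigma bonds. The forecaster concluded that the transition state should lie midway in bond extension.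

In what follows, energies are given in free energy (low modes after Grimme, 1 atm) at ωB97M-V/def2-TZVP//B3LYP-D3(BJ)/def2-SVP in the gas phase, unless something else is named, and a barrier is counted from the reactant at its lowest located minimum. How high is the climb? The calculation gives a 40.2 kcal/mol barrier in free energy (low modes after Grimme, 1 atm) above the reactant at its lowest located minimum at ωB97M-V/def2-TZVP//B3LYP-D3(BJ)/def2-SVP in the gas phase.

The blind forecast of 32.0 kcal/mol for the barrier in free energy (low modes after Grimme, 1 atm) above the reactant at its lowest located minimum at ωB97M-V/def2-TZVP//B3LYP-D3(BJ)/def2-SVP in the gas phase lies 8.2 kcal/mol under the calculated value.

For the step as a whole the figure is a 5.0 kcal/mol reaction energy in free energy (low modes after Grimme, 1 atm) between the separate, relaxed molecules of the two sides at ωB97M-V/def2-TZVP//B3LYP-D3(BJ)/def2-SVP in the gas phase. At this level the step is more uphill than the forecaster's near-neutral guess for the enthalpy, even with the entropy of fragmentation counted in its favour.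

Now the geometry of the two breaking bonds. The path starts from C4-C1 measuring 1.55 Å at the reactant end of the path and C9-C8 measuring 1.55 Å. How far has each bond stretched at the top of the climb? The optimised structure has C4-C1 measuring 2.19 Å at the transition state. The forecast of 2.18 Å for C4-C1 is 0.01 Å shorter than the calculated value and counts as a hit. On the side of the cyano group the same structure shows C9-C8 measuring 2.14 Å. The forecast of 2.23 Å for C9-C8 is 0.09 Å longer than the calculated value and counts as a hit. Side by side, C9-C8 at the transition state, 2.14 Å, is shorter than C4-C1, 2.19 Å.

The saddle point itself carries a single imaginary frequency of 562i cm-1. Of the stretching of the two breaking bonds in the imaginary mode, C4-C1 makes up 47%.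

Lengths alone leave open how much of each bond remains, and a second measure is needed. Here by bond order is meant the Wiberg bond order in the IAO basis, by charge the IAO charge, at B3LYP-D3(BJ)/def2-SVP. The breaking bonds show C4-C1 with a bond order of 0.37 at the transition state and C9-C8 with a bond order of 0.39. What of the ring that becomes the furan? Its carbon framework has C4-C5 with a bond order of 1.28, C6-C9 with a bond order of 1.25 and C5-C6 with a bond order of 1.37. The departing pair of carbons has C8-C1 with a bond order of 2.50.

The charges can be read atom by atom, each beside its value in the reactant. One bridgehead has C4 with a charge of 0.08 e at the reactant end of the path and C4 with a charge of 0.05 e at the transition state. The other bridgehead has C9 with a charge of 0.09 e at the reactant end of the path and C9 with a charge of 0.07 e at the transition state. On the departing pair the calculation assigns C8 with a charge of -0.15 e at the reactant end of the path and C8 with a charge of -0.21 e at the transition state. Its partner carbon has C1 with a charge of -0.16 e at the reactant end of the path and C1 with a charge of -0.21 e at the transition state.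

There remains the question of where on the path the saddle point stands. The calculation assigns a synchronicity of 0.98 at the transition state. C4-C1 and C9-C8 are about equally far along at the transition state. Along the path the bonds change in one stage. C4-C1 stands at 62% of its change in bond order at the transition state, and C9-C8 stands at 60% of its change in bond order. On average the two breaking bonds stand at 61% of their change in bond order. The blind forecast that the transition state would be central does not hold: the transition state is late.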